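`C[C:5](=[S:2])[O:1][c:7]1cccc(C(=O)C(F)(F)F)c1`

The ring carbon C7 bears O1, and O1 is bonded to C5, which carries a methyl group and a double bond to S2. A trifluoroacetyl group stands on the ring, meta to C7. With these groups in view, the reaction reads `C[C:5](=[S:2])[O:1][c:7]1cccc(C(=O)C(F)(F)F)c1>>C[C:5]([S:2][c:7]1cccc(C(=O)C(F)(F)F)c1)=[O:1]`. The step drawn here, read from left to right, is a 1,3 shift of an aryl group from oxygen to sulfur in O-aryl thiono compounds. The drawing fixes the changes at the reacting atoms: C7-S2 forms and C7-O1 breaks. O1-C5 rises to a double bond and C5-S2 drops to a single bond. What lengths do the two bonds at C7 reach at the saddle point, how far has each come, and where between reactant and product does that point lie?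

As references for the two bonds, the calculation has C7-O1 at 1.39 Å at the reactant end of the path and C7-S2 at 1.78 Å at the product end of the path. The optimised saddle structure has lengths of 2.28 Å for C7-S2 and 1.85 Å for C7-O1 at the transition state. The bond orders are of Wiberg's kind, in the IAO basis and the charges are IAO charges, at B3LYP-D3(BJ)/def2-SVP. The bonds at C7 carry a bond order of 0.55 for C7-S2 at the transition state and a bond order of 0.44 for C7-O1. In terms of progress, C7-S2 has made 53% of its change in bond order, and C7-O1 has made 54% of its change in bond order. The step has a synchronicity of 0.99 at the transition state. For its position on the path, on average the two forming and breaking bonds stand at 54% of their change in bond order at the transition state, and the saddle point is central. The bonds to C5 show a bond order of 1.48 for O1-C5 at the transition state and a bond order of 1.38 for C5-S2.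

How does charge shift among the three atoms involved in the aryl transfer? The incoming atom S2 carries -0.13 e on S2 at the reactant end of the path and -0.02 e on S2 at the transition state. The departing atom O1 carries -0.28 e on O1 at the reactant end of the path and -0.34 e on O1 at the transition state. The ring carbon C7 carries 0.20 e on C7 at the reactant end of the path and 0.15 e on C7 at the transition state.

Two questions of energy remain: how high is the saddle point, and where does the step end? For these, unless the sentence names something else, read every energy as electronic energy at ωB97M-V/def2-TZVP on geometries from B3LYP-D3(BJ)/def2-SVP in the gas phase and every barrier as measured from the minimum at the reactant end of the path. The calculation gives a barrier of 42.8 kcal/mol above the minimum at the reactant end of the path, in electronic energy at ωB97M-V/def2-TZVP//B3LYP-D3(BJ)/def2-SVP in the gas phase. The computed end of the step comes with a -11.9 kcal/mol reaction energy between the minima at the two ends of the path, in electronic energy at ωB97M-V/def2-TZVP//B3LYP-D3(BJ)/def2-SVP in the gas phase.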